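Student: What can I read off the two sides of this step, atom by atom?

Tutor: Take the groups at the reacting atoms straight from the drawing: `C1C[C:4](=[O+:2][O-:7])C1.CCCC[NH2:8]>>CCCC[NH:8][C:4]1([O:2][OH:7])CCC1`. The step drawn here, read from left to right, is an addition of an N-H bond across a carbonyl oxide.

The left side holds two molecules. One is a four-membered carbon ring with a chain of two oxygens on one ring carbon. The other is butylamine, a straight chain of four carbons that ends in an amino group. C4 is the ring carbon that bears the chain, joined by a double bond to O2. O2 carries a formal positive charge, and the end oxygen, O7, carries a formal negative charge. The butyl chain sits on N8, and H8 is one of the two hydrogens there.

The right side holds one molecule with no formal charges. On it, C4 bears a butylamino group and a hydroperoxy group. C4-N8 forms as one new bond, and O7-H8 forms as the other. N8-H8 breaks. C4-O2 drops to a single bond.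

The two reaction energies told here are taken between the separate, relaxed molecules of the two sides, as the product side's energy less the reactant side's; the class is one in which two molecules become one; energies, geometries and harmonic frequencies alike come from B3LYP-D3(BJ)/def2-SVP, gas phase; free energies are for ideal gases at 298.15 K, each species at 1 atm; the entropy term of a correction is minus that temperature times the change of entropy, so a loss of entropy gives it a plus sign. The electronic reaction energy of this step, -50.9 kcal/mol, becomes -35.2 kcal/mol in free energy: the correction amounts to +15.7 kcal/mol. By itself the entropy term is +12.6 kcal/mol: of two molecules' translation and rotation only one molecule's is left in the product; the rest of the correction, +3.1 kcal/mol, is zero-point energy and thermal enthalpy. For the 30,148 computed steps of whatever class in which two molecules become one, the largest with 28 non-hydrogen atoms, the correction has a median of +18.1 kcal/mol, and four in five lie between +16.0 kcal/mol and +19.8 kcal/mol; for a step whose class is not counted, that gives the rule by the count of molecules: electronic reaction energy plus 18.1 kcal/mol, margin 2.1 kcal/mol. The margin is too narrow for some kinds of joining, though, whose correction is only about 15 kcal/mol. Within the class, over 41 counted steps, the correction has its median at +15.8 kcal/mol; +13.9 kcal/mol to +17.2 kcal/mol holds four of five; the step told here stands inside that range. The reaction energy in free energy of a further step of this class is estimated as its electronic reaction energy plus 15.8 kcal/mol, the margin being 1.9 kcal/mol, and at least four in five of the counted corrections lie that near the median; neither margin says how accurate a reaction energy is at this level: each measures the spread of the correction. Worked on this step, the rule by the count of molecules gives -32.8 kcal/mol; the calculation has -35.2 kcal/mol; the two lie 2.4 kcal/mol apart, outside the count's margin of 2.1 kcal/mol. By the class's median, -50.9 kcal/mol plus 15.8 kcal/mol, the estimate for this step is -35.1 kcal/mol: a gap of 0.1 kcal/mol to the computed -35.2 kcal/mol, inside the class's margin of 1.9 kcal/mol; of the two the class's rule lands nearer.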